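A: How high is the barrier when the aryl ring on this diazine turns past its neighbour?

B: Let us begin with the drawing. `C(C)c1c(n[n:8][c:2]([c:3]1[CH2:9]C)-[c:4]1[c:7](ccc[cH:5]1)[O:6]C)Nc1ccc(CC(N)=O)cc1`

A: The bond C4-C2 joins a benzene ring to a diazine ring, and the benzene ring turns about that bond. The diazine ring holds its nitrogens side by side and carries ethyl groups on neighbouring carbons. Beyond them, an amino nitrogen links it to another benzene ring, and that ring carries an acetamide side chain opposite the link.

B: The source of coordinates and energies is a neural network potential, OrbMol v2.

A: What kind of motion does this calculation follow?

B: No bond forms or breaks: this is the passage of two joined aromatic rings through a common plane.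

A: Which atoms flank the turning bond?

B: Around C4-C2, C5 bears a hydrogen, C7 bears a methoxy group, N8 is bare and C3 bears a methylene carbon.

A: The forecaster read several ortho-type contacts across C4-C2 and concluded that the minimum could not be flat. The ethyl group on C3 seemed pinned by its ethyl neighbour, and the forecaster took this to stiffen the clash. At the start the forecaster pictured strongly twisted rings, held short of perpendicular by conjugation and by the small nitrogen side. For the path the forecaster chose the easier flat arrangement, with the methoxy group toward the nitrogen and H5 toward C3. In that form H5 was thought to run into the methylene and its hydrogen H9, while O6 and the lone pair on N8 were thought to repel each other. Some relief was credited to the ethyl group turning its methyl out of plane, to splaying bond angles and to regained conjugation. On those grounds the forecaster added up the penalties, took off the relief and committed to a single figure.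

B: Now the calculation. In the flat form C7 lines up with N8, and C5 with C3. The angle between the two ring planes moves from about 70° through 4° at the top of the barrier to about 90°.

A: How did the forecaster do on the opening twist?

B: On the twist at the start the forecaster said 63°, which is about 7° too narrow.

A: And the opposite orientation of the ring?

B: The passage with C7 facing C3 was not computed.

A: Which contacts tighten along the edges?

B: On the edge where C7 faces N8, the closest contact at the top of the barrier is O6···N8 at 2.50 Å. Where C5 passes C3, H5···H9 closes to 1.74 Å at the top of the barrier.

A: What happens at the turning bond itself?

B: C4-C2 measures 1.51 Å at the top of the barrier, against 1.49 Å in the starting form and 1.49 Å in the final form. The angle C7-C4-C2 passes from 121° in the starting form to 123° at the top of the barrier and to 120° in the final form. At the top of the barrier the dihedral angle C7-C4-C2-C3 comes to 176°.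

A: What stands behind these figures?

B: The potential aims to copy ωB97M-V with def2-TZVPD.

A: Then back to my first question, and tell me how the height is counted.

B: The scale is gas-phase electronic energy, from the starting form. The passage crosses a saddle point 17.9 kcal/mol above the start. A single initial conformer underlies the barrier.

A: How do the two ends of the path compare?

B: The end minus the start is 0.8 kcal/mol, too little to call one the lower.

A: And the verdict on the forecast height?

B: The guess of 8.5 kcal/mol for the barrier proved 9.4 kcal/mol too low.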